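I begin with the drawn reactant, `C=[CH:2][C:4]1(CC)[O:9][CH:1]1N`. A three-membered ring holds C1, C4 and O9. C1 carries an amino group and a hydrogen. C4 carries an ethyl group and a vinyl group, and the inner carbon of that vinyl group is C2. I set the product beside it: `C=[CH:2][CH:1](N)[C:4](CC)=[O:9]`. There the ring is gone. C2 is bonded to C1, and O9 is the oxygen of a ketone on C4.

I list the changes. C1-C2 forms. C4-C2 breaks. C1-O9 breaks. C4-O9 rises to a double bond. The four reacting atoms, C1, C2, C4 and O9, make a ring of four at the saddle point. I commit to that bookkeeping and turn to what could be said without any number.

The forecaster reasoned that the lone pair of the amino group would steady positive character on C1 as the carbon-oxygen bond stretches. It reasoned that O9 would build negative character, and that this would be relieved as the carbonyl group forms. The forecaster thought the vinyl group a good migrating group, because its pi system could bridge both carbons. It pictured C2 bonded partly to both carbons, and it expected C2 to stay closer to C4 than to C1. The old bond was expected to be clearly stretched, with the new contact expected to be longer than that. By bond order, the forecaster judged that the breaking bond of C2 would be further along than the forming one. On the cost, the forecaster argued that opening an ether bond with no acid at hand should be expensive, although it expected the step to release energy.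

Now the picture at the saddle point. How long are the three bonds there? The calculation gives lengths of 2.31 Å for C1-C2 and 1.57 Å for C4-C2 and 2.38 Å for C1-O9 at the transition state. On the new bond of C2: the forecast of 2.15 Å for C1-C2 is 0.16 Å shorter than the calculated value. On the old bond of C2: the forecast of 1.95 Å for C4-C2 is 0.38 Å longer than the calculated value.

Lengths are one measure. I want shares of change too, and for that I need a definition: by bond order is meant the Wiberg bond order in the IAO basis, by charge the IAO charge, at B3LYP-D3(BJ)/def2-SVP on the data set's geometries. For the ring bond to oxygen, C1-O9 has made 85% of its change in bond order at the transition state. For the two bonds of the migrating carbon, C4-C2 has made 18% of its change in bond order, and C1-C2 has made 12% of its change in bond order. I set oxygen against the new carbon-carbon bond: at the transition state, C1-O9 is further along than C1-C2. I set it against the old one as well: at the transition state, C4-C2 is less advanced than C1-O9. On the two bonds of C2 against each other: the blind forecast that C4-C2 would be further along than C1-C2 at the transition state has the numbers leaning in its favour: they put C4-C2 ahead, though not by enough on every measure for a firm call.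

Where does the charge sit in this picture? The calculation shows O9 with a charge of -0.71 e at the transition state and C1 with a charge of 0.10 e. Over all three bonds, on average the three forming and breaking bonds stand at 38% of their change in bond order, and the transition state is early.

Only now do I ask about energy. A convention comes before any value: barriers are counted from the reactant as the data set optimised it on its own; unless something else is named they are given in electronic energy, in the gas phase, at B3LYP-D3/TZVP. Bond orders and charges are ours, at B3LYP-D3(BJ)/def2-SVP on the geometries of the RGD1 data set; the energies are that set's own, at B3LYP-D3/TZVP; the set assigned the saddle point to this reaction with a trained classifier, and it reports no path followed from it at a DFT level. How high is the climb? The calculation gives a barrier of 43.1 kcal/mol in electronic energy at B3LYP-D3/TZVP in the gas phase (above the reactant as the data set optimised it on its own). On that height: the blind forecast of 33.0 kcal/mol for the barrier in electronic energy at B3LYP-D3/TZVP in the gas phase (above the reactant as the data set optimised it on its own) lies 10.1 kcal/mol under the calculated value. How do the two sides compare? The calculation gives a reaction energy in electronic energy at B3LYP-D3/TZVP in the gas phase (between the molecules of the two sides, each as the data set optimised it on its own) that comes to -21.5 kcal/mol. For the way back it gives a reverse barrier in electronic energy at B3LYP-D3/TZVP in the gas phase (above the product as the data set optimised it on its own) that comes to 64.6 kcal/mol.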